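On seeing `c1c2c(cc(c1N1C(=O)c3c(c(ccc3)C)C1=O)F)OCC(N2C[C:7]#[CH:9])=O.[N-:5]=[N+:1]=[N:4]Cc1ccc(F)cc1>>c1(cccc2C(=O)N(c3c(F)cc4OCC(=O)N(C[c:7]5[cH:9][n:5][n:1][n:4]5Cc5ccc(cc5)F)c4c3)C(=O)c21)C` the forecaster thought that the alkyne was not strongly activated and that the azide was a plain benzylic one.

In kind, the step is a cycloaddition of an azide to a terminal alkyne that gives the 1,5-triazole.

The drawing can be read atom by atom. In the substrate the triple bond joins C7 and C9: C7 carries a methylene group on the ring nitrogen, and C9 is the terminal carbon with its one hydrogen. In the fluorobenzyl azide the three nitrogens form a chain: N4 carries the benzylic methylene group, N1 stands in the middle, and N5 is the terminal atom. In the product C9-N5 and C7-N4 are new bonds, and C7, C9, N5, N1 and N4 make up the triazole ring.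

The forecaster reasoned that the main cost of the barrier would be bending the azide and the alkyne out of linearity. It expected the energy released in forming the triazole to lower that cost only modestly. It also pictured the two molecules stacking well through their large aromatic surfaces before reaction. It reasoned that the transition state would lose some of that contact and keep some of the attraction, so the barrier should include some lost binding.

For the transition state the forecaster reasoned that C9 and N5 were both unhindered and that N5 was the end of the dipole that moved in more readily. It expected C9-N5 to be the more advanced of the two new bonds and the shorter one. It expected C7-N4 to be the less advanced and the longer one because that bond joined two substituted centres.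

A neural network potential named OrbMol v2 gave both geometries and energies. The potential imitates ωB97M-V/def2-TZVPD. A small network taught on like steps at the potential's target DFT level corrected both geometries and energies.

As for the energies, gas-phase electronic energy is meant, counted from the complex of both partners.

The step to the triazole has an activation barrier of 22.7 kcal/mol, and the blind guess of 24.0 kcal/mol for the barrier came out 1.3 kcal/mol too high. Next comes a -72.6 kcal/mol reaction energy between the minima at either end. In the product the triazole ring holds a C9-N5 distance of 1.36 Å at the product end and a C7-N4 distance of 1.35 Å at the path's product end. The barrier counts from one conformer and arrangement of the partners, and a lower one may exist.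

GFN2-xTB supplied both the charges and the Wiberg bond orders.

Turning to the saddle point, the alkyne part shows C9-C7 with a bond order of 2.57 in the transition structure. The azide chain shows N4-N1 with a bond order of 1.48 and N1-N5 with a bond order of 2.06. The two new contacts show C9-N5 with a bond order of 0.29 and C7-N4 with a bond order of 0.24.

Now the distances across those contacts. The contact between the terminal atoms shows a C9-N5 distance of 2.10 Å at the saddle, and the forecast of 2.01 Å for C9-N5 ended up 0.09 Å too short. The other contact shows C7-N4 at 2.16 Å in the transition structure, and the guess of 2.28 Å for C7-N4 turned out 0.12 Å too long.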